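The pyrone `O=c1[cH:4][c:8](-c2ccccc2)[cH:2][cH:9]o1` is a six-membered ring that holds a ring oxygen and a carbonyl carbon. Within it, C9 stands next to the ring oxygen, C4 stands next to the carbonyl carbon, and the phenyl group is bonded to C8. In the alkyne `[CH:3]#[C:5]CO`, C5 carries the hydroxymethyl group and C3 carries a hydrogen. The step is drawn as `O=c1o[cH:9][cH:2][c:8](-c2ccccc2)[cH:4]1.OC[C:5]#[CH:3]>>O=C1O[C@H:9]2[CH:2]=[C:8](c3ccccc3)[C@@H:4]1[C:5](CO)=[CH:3]2`. The step drawn here, read from left to right, is a Diels-Alder reaction of a 2-pyrone with an alkyne. The new bonds are C4-C5 and C9-C3, and C8-C2 gains double-bond character. In the product, the carbonyl carbon and the ring oxygen bridge C4 and C9, and C5 and C3 are joined by a double bond.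

The forecaster judged the alkyne essentially unactivated because the hydroxymethyl group would donate only weakly. The forecaster expected no strong electronic match with the lactone ring and a sluggish step. The forecaster reasoned that the bond changes should run strongly downhill. It expected the lost stabilisation of the pyrone ring and the cost of the bridged lactone to take back a good part of that.

To put numbers on the step, energies are given in electronic energy at ωB97M-V/def2-TZVP//B3LYP-D3(BJ)/def2-SVP in the gas phase, unless something else is named, and a barrier is counted from the separated molecules. The calculation gives a barrier in electronic energy above the separated molecules at ωB97M-V/def2-TZVP//B3LYP-D3(BJ)/def2-SVP in the gas phase that comes to 21.0 kcal/mol. The blind forecast of 26.0 kcal/mol for the barrier in electronic energy above the separated molecules at ωB97M-V/def2-TZVP//B3LYP-D3(BJ)/def2-SVP in the gas phase came out 5.0 kcal/mol too high.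

Zero-point energy brings a barrier in electronic energy with zero-point energy above the separated molecules at ωB97M-V/def2-TZVP//B3LYP-D3(BJ)/def2-SVP in the gas phase that comes to 21.9 kcal/mol. Next comes a barrier in enthalpy above the separated molecules at ωB97M-V/def2-TZVP//B3LYP-D3(BJ)/def2-SVP in the gas phase that comes to 21.4 kcal/mol. The harmonic treatment of free energy brings a barrier in free energy (harmonic, 1 atm) above the separated molecules at ωB97M-V/def2-TZVP//B3LYP-D3(BJ)/def2-SVP in the gas phase that comes to 34.6 kcal/mol. The low modes after Grimme bring a barrier in free energy (low modes after Grimme, 1 atm) above the separated molecules at ωB97M-V/def2-TZVP//B3LYP-D3(BJ)/def2-SVP in the gas phase that comes to 35.4 kcal/mol. The standard state of a free energy for dissolved molecules is a reference of unit molarity, whereas a gas is referred to a fixed pressure. That reference brings a barrier in free energy (harmonic, 1 M) above the separated molecules at ωB97M-V/def2-TZVP//B3LYP-D3(BJ)/def2-SVP in the gas phase that comes to 32.7 kcal/mol. With the low modes after Grimme, the computed value is a barrier in free energy (low modes after Grimme, 1 M) above the separated molecules at ωB97M-V/def2-TZVP//B3LYP-D3(BJ)/def2-SVP in the gas phase that comes to 33.5 kcal/mol.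

The same saddle point can then be compared across methods. On the geometries optimised at B3LYP-D3(BJ)/def2-SVP, the saddle point's and those of the minima on both sides, the barrier in electronic energy above the separated molecules in the gas phase comes to 16.9 kcal/mol at B3LYP-D3(BJ)/def2-SVP, 16.7 kcal/mol at PBE0-D3(BJ)/def2-TZVP, 20.4 kcal/mol at ωB97X-D/def2-SVP and 21.0 kcal/mol at ωB97M-V/def2-TZVP. In electronic energy in the gas phase, the change from B3LYP-D3(BJ)/def2-SVP to PBE0-D3(BJ)/def2-TZVP//B3LYP-D3(BJ)/def2-SVP moves the barrier, counted from the separated molecules, by 0.2 kcal/mol, which counts as about the same. In electronic energy in the gas phase, the change from B3LYP-D3(BJ)/def2-SVP to ωB97X-D/def2-SVP//B3LYP-D3(BJ)/def2-SVP raises the barrier, counted from the separated molecules, by 3.5 kcal/mol.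

Three continuum models complete the comparison. Going from the gas phase to the SMD (solvation model based on density) continuum model of acetonitrile at B3LYP-D3(BJ)/def2-SVP, in electronic energy, moves the barrier, counted from the separated molecules, by 0.6 kcal/mol, which counts as about the same. Going from the gas phase to a conductor-like polarizable continuum model of toluene at B3LYP-D3(BJ)/def2-SVP, in electronic energy, moves the barrier, counted from the separated molecules, by 0.6 kcal/mol, which counts as about the same. Going from the gas phase to the SMD (solvation model based on density) continuum model of toluene at B3LYP-D3(BJ)/def2-SVP, in electronic energy, moves the barrier, counted from the separated molecules, by 0.5 kcal/mol, which counts as about the same.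

The path ends with a -37.0 kcal/mol reaction energy in electronic energy between the minima at the two ends of the path at ωB97M-V/def2-TZVP//B3LYP-D3(BJ)/def2-SVP in the gas phase. The calculation also has a -34.7 kcal/mol reaction energy in electronic energy between the minima at the two ends of the path at B3LYP-D3(BJ)/def2-SVP in the gas phase. The separated molecules show a -42.6 kcal/mol reaction energy in electronic energy between the separate, relaxed molecules of the two sides at ωB97M-V/def2-TZVP//B3LYP-D3(BJ)/def2-SVP in the gas phase. The blind forecast of -20.0 kcal/mol for the reaction energy in electronic energy between the separate, relaxed molecules of the two sides at ωB97M-V/def2-TZVP//B3LYP-D3(BJ)/def2-SVP in the gas phase came out 22.6 kcal/mol too high.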